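`C[B:2](C)[O:1][C:5](c1cccc(F)c1)=[CH2:4].[CH2:8]=[O:9]>>C[B:2](C)[O:9][CH2:8][CH2:4][C:5](c1cccc(F)c1)=[O:1]`

`C[B:2](C)[O:1][C:5](C#N)=[CH2:4].[CH2:8]=[O:9]>>C[B:2](C)[O:9][CH2:8][CH2:4][C:5](C#N)=[O:1]`

The two reactions shown share their class: either one, taken from left to right as drawn, is an aldol addition of a boron enolate to an aldehyde over a ring of six in which boron passes from the enolate's oxygen to the aldehyde's.

The single change between the two structures is the group on C5: a 3-fluorophenyl ring in the 3-fluorophenyl member, a cyano group in the cyano member. On the left-hand side of each reaction stand two molecules. One is the boron enolate, in which C5 carries a double bond to the methylene carbon C4 and a single bond to O1, and O1 is bound to B2, a boron with two methyl groups. The other is formaldehyde, with its double bond between C8 and O9. On the right-hand side stands one open-chain molecule, a carbonyl compound in which B2, O9, C8, C4 and C5 are linked in a chain, with O1 as the carbonyl oxygen on C5. In both reactions the right-hand side has two new bonds, C4-C8 and B2-O9, and O1-B2 is lost. C5-O1 rises to a double bond, C4-C5 drops to a single bond, and O9-C8 drops to a single bond. The changed group stands directly on C5 on both sides, and C5 is an atom whose own bonds change, next to C4 and O1. In the cyano member, the group's carbon is the atom bound to C5. In the 3-fluorophenyl member, a ring carbon is bound to C5, and the fluorine lies further off on that ring.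

Which member has the lower, that is the more negative, reaction energy is said only for differences above 1.0 kcal/mol; one definition serves both members: right-hand side less left-hand side, taken between the separate, relaxed molecules of the two sides; what is compared throughout is the electronic reaction energy at B3LYP-D3(BJ)/def2-SVP; in the solvent model no structure is relaxed again: reactants and products stand as optimised in the gas phase.

The reaction energies in the gas phase are -36.7 kcal/mol (the 3-fluorophenyl member) and -31.4 kcal/mol (the cyano member); the two differ by 5.3 kcal/mol, with the 3-fluorophenyl member the lower.

Taken in a conductor-like polarizable continuum model of acetonitrile, the reaction energy is -36.0 kcal/mol in the 3-fluorophenyl member's case and -30.2 kcal/mol in the cyano member's, so that the 3-fluorophenyl member lies 5.8 kcal/mol lower.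

The cyano member's reaction energy less the 3-fluorophenyl member's equals the energy of an exchange on paper, in which the cyano member's reaction runs forwards and the 3-fluorophenyl member's backwards.

As the medium changes, the 3-fluorophenyl member's reaction energy shifts by +0.7 kcal/mol, the cyano member's by +1.2 kcal/mol; the difference was +5.3 kcal/mol and becomes +5.8 kcal/mol: a change of 0.5 kcal/mol.

In this class, where 43 pairs of 38 reactions are counted, this change of medium shifts a reaction energy by 0.8 kcal/mol and the difference within a pair by 0.5 kcal/mol, median sizes; in eight pairs out of ten the difference changes by at most 1.0 kcal/mol; ranking is possible in the gas phase for 29 pairs: in the conductor-like model of acetonitrile the ranking comes out the same in 27, opposite in none, too close to call in 2; this pair is one of the pairs counted for the class.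

If a further pair from the class is to be judged, estimate the difference in the conductor-like model of acetonitrile by the one in the gas phase; eight times out of ten the two lie within 1.0 kcal/mol; in 27 of the 29 ranked pairs the lower member stays the same; one reaction energy alone shifts by 0.8 kcal/mol in the median, more than the 0.5 kcal/mol of a difference but short of double; the 1.0 kcal/mol reflects how the differences scatter, not how accurate the continuum model is.

This pair's own difference changes by 0.5 kcal/mol between the two settings, within the rule's 1.0 kcal/mol; and the 3-fluorophenyl member keeps the lower reaction energy from the gas phase to the conductor-like model of acetonitrile.

How often such an estimate holds was counted on some computed cases of the class; for further cases it may hold less often.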